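`Cl[C:10]1=[C:6](c2ccccn2)[O:4][C:3](=[O:9])[C:2]1=[O:7]>>[O+:9]#[C-:3].Cl[C:10]([C:6](c1ccccn1)=[O:4])=[C:2]=[O:7]`

`CC(C)[C:6]1=[C:10](Cl)[C:2](=[O:7])[C:3](=[O:9])[O:4]1>>CC(C)[C:6]([C:10](Cl)=[C:2]=[O:7])=[O:4].[C-:3]#[O+:9]`

Each of the two reactions drawn here, read from left to right, is a loss of carbon monoxide from a furan-2,3-dione to an alpha-oxoketene.

What stays the same in the 2-pyridyl member and the isopropyl member is the ring and everything on it but one group. Each starting molecule is a five-membered ring holding one oxygen, with two carbonyl groups on neighbouring ring carbons. Going round the ring, O4 is joined to C3, which carries O9 as a carbonyl; C3 is joined to C2, which carries O7 as a ketone; C2 is joined to C10, which bears the chlorine; C10 is double-bonded to C6, and C6 closes the ring back to O4. Two bonds break, O4-C3 and C3-C2, and these two breaks free C3 with O9 as carbon monoxide. No new bond forms between atoms that were apart. In the open chain that remains, O4-C6 rises to a double bond, C2-C10 rises to a double bond, and C10-C6 drops to a single bond; in the carbon monoxide, C3-O9 rises to a triple bond. The one group that changes sits on C6: a pyridine ring joined through the carbon next to its nitrogen in the 2-pyridyl member, a branched three-carbon group in the isopropyl member. C6 is in neither broken bond; it is the neighbour of O4. The products are carbon monoxide and an open-chain ketene, in which C2 carries O7 as the ketene end, C10 carries the chlorine, and C6 is the ketone carbon.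

The barriers are given in electronic energy, all of them at B3LYP-D3(BJ)/def2-SVP; which barrier is the lower is said only for gaps over 1.0 kcal/mol; no structure is optimised anew in the solvent model: the geometries are the gas-phase ones; a barrier means, for both members, the height above the reactant at its lowest located minimum.

The barriers in the gas phase are 34.8 kcal/mol for the 2-pyridyl member and 30.7 kcal/mol for the isopropyl member; the gap is 4.1 kcal/mol, and the lower barrier is the isopropyl member's.

In a conductor-like polarizable continuum model of toluene one finds a barrier of 36.3 kcal/mol for the 2-pyridyl member and of 32.6 kcal/mol for the isopropyl member, a gap of 3.7 kcal/mol with the isopropyl member as the lower.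

From the gas phase to the conductor-like model of toluene the 2-pyridyl member's barrier moves by +1.5 kcal/mol and the isopropyl member's by +1.9 kcal/mol; the isopropyl member's barrier less the 2-pyridyl member's makes a gap of -4.1 kcal/mol before the change and of -3.7 kcal/mol after, a move of 0.4 kcal/mol.

Over 365 counted pairs, made of 258 reactions of this class, 1.6 kcal/mol is the median size of a barrier's move and 0.2 kcal/mol that of a gap's; eight of ten gaps move by 0.5 kcal/mol or less; where the gap is called in the gas phase, in 208 pairs, the order holds in the conductor-like model of toluene in 197, turns in none and is too close to call in 11; this pair is one of those counted.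

Turning to a further pair of the class, take the gap in the gas phase as the estimate of the gap in the conductor-like model of toluene, usually to within 0.5 kcal/mol; a barrier by itself moves by 1.6 kcal/mol in the median, at least twice as far as a gap (0.2 kcal/mol); these numbers leave aside how near the continuum model comes to the truth.

Here the gap moves by 0.4 kcal/mol, which is within the allowance of 0.5 kcal/mol; and the order stands: the lower barrier is the isopropyl member's in the gas phase and in the conductor-like model of toluene.

How often such an estimate holds was counted on some computed cases of the class; for further cases it may hold less often.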